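Notes on one step. Groups on the reacting atoms, straight from the drawing of `COC(=O)[CH:4]=[N+:2]=[N-:5].C[N:6]=[CH2:8]>>COC(=O)[C@@H:4]1[N:2]=[N:5][N:6](C)[CH2:8]1`: a methyl ester group on one carbon, a methyl group on one nitrogen. The step drawn here, read from left to right, is a 1,3-dipolar cycloaddition of a diazo compound to an imine.

In the diazo compound, C4 carries one hydrogen and the ester group, whose carbonyl carbon is bonded directly to C4. C4 is doubly bonded to N2, and N2 is doubly bonded to the terminal nitrogen N5. N2 has a formal plus charge and N5 a formal minus charge; neither nitrogen carries any other substituent. In the imine, C8 is a methylene end with two hydrogens, doubly bonded to N6, and N6 carries the methyl group and no hydrogen. This partner has no formal charges.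

Two bonds form. C4-C8 joins the substituted carbon of the diazo compound to the methylene end of the imine, and N5-N6 joins the terminal nitrogen of the diazo compound to the imine nitrogen. C4-N2 drops to a single bond, and C8-N6 drops to a single bond. No bond breaks and no atom is lost, so the two molecules end as one.

The product has a new five-membered ring of C4, N2, N5, N6 and C8, with three nitrogens in a row, a double bond between N2 and N5, and no formal charges. C4 now bears the ester group, one hydrogen, N2 and C8, and is a stereocentre. N6 bears its methyl group, N5 and C8.

Electronic energies in the gas phase, barriers from the separated molecules; both levels on geometries from B3LYP-D3(BJ)/def2-SVP. 23.5 kcal/mol at M06-2X/def2-TZVP, 21.7 kcal/mol at ωB97M-V/def2-TZVP: this step's barrier moves by -1.8 kcal/mol between the two. The class's own record, 54 steps computed alike: a median move of -1.8 kcal/mol, eight of ten from -2.4 kcal/mol to -0.9 kcal/mol: this step lies inside that span. Add the class's median to a barrier at M06-2X/def2-TZVP: in eight of ten or more of these steps the sum lay within 0.9 kcal/mol of the barrier at ωB97M-V/def2-TZVP; on a next step of the class allow for as much. For this step too the sum came within the allowance: 21.7 kcal/mol, 0.0 kcal/mol from its barrier at ωB97M-V/def2-TZVP; without the median added the miss is 1.8 kcal/mol; this step is one of the 54 steps counted.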